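Student: when somebody quotes the barrier of this cycloaddition, which number do they mean?

Let us begin with the structures as drawn. The dipole is `[O-:9][N+:2]#[C:6]C1CC1`: its carbon C6 carries a cyclopropyl ring and is joined to N2, which bears the formal positive charge, and N2 is joined to O9, which bears the negative one. The alkene is `[CH2:3]=[C:5](C)CC`: C3 is a plain methylene end, while C5 carries a methyl and an ethyl group. In the product `CC[C@@:5]1(C)[CH2:3][C:6](C2CC2)=[N:2][O:9]1` two new bonds appear. C6-C3 forms and O9-C5 forms. C3-C5 drops to a single bond, C6-N2 drops from a triple to a double bond, and C5 becomes a stereocentre with four different neighbours.

From the structures alone, a forecaster expected one transition state for this addition. The forecaster thought that the cyclopropyl group is remote from the forming bonds (a mistake, since it sits directly on the bond-forming carbon C6) and should change the energetics only slightly. It reasoned that the two alkyl groups on C5 would help the alkene react, and it reasoned that they would also get in the way of the incoming oxygen, so that the two effects should roughly cancel. The forecaster reasoned that new sigma bonds are bought with pi bonds and expected a strongly negative reaction energy.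

Now a convention is needed: what follows is electronic energy at ωB97M-V/def2-TZVP on geometries from B3LYP-D3(BJ)/def2-SVP in the gas phase wherever nothing else is named, with each barrier counted from the separated molecules. In that convention the saddle point stands for a 12.8 kcal/mol barrier in electronic energy above the separated molecules at ωB97M-V/def2-TZVP//B3LYP-D3(BJ)/def2-SVP in the gas phase. The blind forecast of 11.5 kcal/mol for the barrier in electronic energy above the separated molecules at ωB97M-V/def2-TZVP//B3LYP-D3(BJ)/def2-SVP in the gas phase lies 1.3 kcal/mol under the calculated value and counts as a hit. The way from reactants to product comes out as a -52.5 kcal/mol reaction energy in electronic energy between the separate, relaxed molecules of the two sides at ωB97M-V/def2-TZVP//B3LYP-D3(BJ)/def2-SVP in the gas phase. On that quantity, the blind forecast of -47.0 kcal/mol for the reaction energy in electronic energy between the separate, relaxed molecules of the two sides at ωB97M-V/def2-TZVP//B3LYP-D3(BJ)/def2-SVP in the gas phase lies 5.5 kcal/mol over the calculated value.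

The same saddle point can be quoted in other kinds of energy. Take the vibrations in: going from electronic energy to electronic energy with zero-point energy at B3LYP-D3(BJ)/def2-SVP in the gas phase moves the barrier, counted from the separated molecules, by 0.6 kcal/mol, which counts as about the same. As for the enthalpy, going from electronic energy to enthalpy at B3LYP-D3(BJ)/def2-SVP in the gas phase moves the barrier, counted from the separated molecules, by 0.3 kcal/mol, which counts as about the same. The free energy is a different matter, for here the calculation has a 25.4 kcal/mol barrier in free energy (harmonic, 1 atm) above the separated molecules at ωB97M-V/def2-TZVP//B3LYP-D3(BJ)/def2-SVP in the gas phase. Treating the low modes with Grimme's scheme leads to a 26.3 kcal/mol barrier in free energy (low modes after Grimme, 1 atm) above the separated molecules at ωB97M-V/def2-TZVP//B3LYP-D3(BJ)/def2-SVP in the gas phase. The standard state of a free energy for dissolved species is a fixed concentration of one mole per litre for every species, in place of a fixed gas pressure. With that standard state we arrive at a 24.4 kcal/mol barrier in free energy (low modes after Grimme, 1 M) above the separated molecules at ωB97M-V/def2-TZVP//B3LYP-D3(BJ)/def2-SVP in the gas phase.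

Next comes the method, with the geometries left alone: keeping the structures of the saddle point and of the minima on both sides as B3LYP-D3(BJ)/def2-SVP gave them, the barrier in electronic energy above the separated molecules in the gas phase is 8.4 kcal/mol at B3LYP-D3(BJ)/def2-SVP, 13.8 kcal/mol at B3LYP/6-31G(d), 13.6 kcal/mol at M06-2X/6-311+G(d,p), 14.9 kcal/mol at ωB97X-D/def2-TZVP and 12.8 kcal/mol at ωB97M-V/def2-TZVP. Now the medium. For acetonitrile, going from the gas phase to the SMD (solvation model based on density) continuum model of acetonitrile at B3LYP-D3(BJ)/def2-SVP, in electronic energy, raises the barrier, counted from the separated molecules, by 1.7 kcal/mol. For toluene, going from the gas phase to the SMD (solvation model based on density) continuum model of toluene at B3LYP-D3(BJ)/def2-SVP, in electronic energy, raises the barrier, counted from the separated molecules, by 1.7 kcal/mol.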